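Look at the drawn reactant with me, `C/[N:3]=[C:4](O)\[CH:1]=[CH:7]\O`, and start with the groups. N3 carries a methyl group and is double-bonded to C4. C4 bears a hydroxyl group and is singly bonded to C1. C1 carries only a hydrogen and is double-bonded to C7, and C7 bears a second hydroxyl group. So you have a chain of four reacting atoms, N3, C4, C1, C7, with a heteroatom substituent at C4 and at C7 and a methyl group on the nitrogen end.

What does the product ask of this chain? In `C[N:3]1[C:4](O)=[CH:1][CH:7]1O` the two ends are joined: C7-N3 forms. The other three bonds trade places in the drawing. C7-C1 drops to a single bond, C4-C1 rises to a double bond, and C4-N3 drops to a single bond. The methyl group stays on N3 and both hydroxyl groups stay where they were. At the saddle point the reacting atoms form a ring of four atoms.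

Where do the geometries come from? The saddle point and the minima on either side of it were optimised at B3LYP-D3(BJ)/def2-SVP in the gas phase, and every other level is a single point on those structures. You need a convention before any energy appears: unless something else is named, an energy here is an electronic energy at B3LYP-D3(BJ)/def2-SVP in the gas phase, and a barrier is counted from the minimum at the reactant end of the path.

Now the questions that stay open from the drawing alone. How high is the climb to that saddle point? How does the figure move when the functional or the basis set is exchanged while the structures are kept?

Take the climb at the optimisation level to begin. The calculation gives a barrier of 47.3 kcal/mol in electronic energy above the minimum at the reactant end of the path at B3LYP-D3(BJ)/def2-SVP in the gas phase. Then go through the other levels by name, one functional after another. With the dispersion term left off, the calculation gives a barrier of 48.0 kcal/mol in electronic energy above the minimum at the reactant end of the path at B3LYP/def2-SVP//B3LYP-D3(BJ)/def2-SVP in the gas phase. The next functional comes with another basis set, and there the result is a barrier of 49.8 kcal/mol in electronic energy above the minimum at the reactant end of the path at M06-2X/def2-TZVP//B3LYP-D3(BJ)/def2-SVP in the gas phase. The final functional in the row gives a barrier of 47.9 kcal/mol in electronic energy above the minimum at the reactant end of the path at ωB97M-V/def2-TZVP//B3LYP-D3(BJ)/def2-SVP in the gas phase.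

What about the energy of the ring-closed product against the open chain? Here the calculation gives a reaction energy of 24.8 kcal/mol in electronic energy between the minima at the two ends of the path at B3LYP-D3(BJ)/def2-SVP in the gas phase. The same row of levels then runs as a reaction energy of 24.9 kcal/mol in electronic energy between the minima at the two ends of the path at B3LYP/def2-SVP//B3LYP-D3(BJ)/def2-SVP in the gas phase, a reaction energy of 22.2 kcal/mol in electronic energy between the minima at the two ends of the path at M06-2X/def2-TZVP//B3LYP-D3(BJ)/def2-SVP in the gas phase and a reaction energy of 21.7 kcal/mol in electronic energy between the minima at the two ends of the path at ωB97M-V/def2-TZVP//B3LYP-D3(BJ)/def2-SVP in the gas phase.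

Now come back to the climb and set each level against the one that produced the structures, in the same sequence. Going from B3LYP-D3(BJ)/def2-SVP to B3LYP/def2-SVP//B3LYP-D3(BJ)/def2-SVP, in electronic energy in the gas phase, moves the barrier, counted from the minimum at the reactant end of the path, by 0.6 kcal/mol, which counts as about the same. Going from B3LYP-D3(BJ)/def2-SVP to M06-2X/def2-TZVP//B3LYP-D3(BJ)/def2-SVP, in electronic energy in the gas phase, raises the barrier, counted from the minimum at the reactant end of the path, by 2.5 kcal/mol. Going from B3LYP-D3(BJ)/def2-SVP to ωB97M-V/def2-TZVP//B3LYP-D3(BJ)/def2-SVP, in electronic energy in the gas phase, moves the barrier, counted from the minimum at the reactant end of the path, by 0.6 kcal/mol, which counts as about the same.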